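`C/[C:7](=[CH:1]/[CH:8]=[N:2]/c1ccco1)[O:3][SiH:9](C)C`

I start with what hangs on the reacting atoms. C7 carries a methyl group and O3. O3 carries Si9. Si9 bears one hydrogen and two methyl groups. C7 and C1 share a double bond. C1 is joined to C8 by a single bond. C8 and N2 share a double bond. N2 carries a furan ring through one of its carbons.

I write the step down before I go on: `C/[C:7](=[CH:1]/[CH:8]=[N:2]/c1ccco1)[O:3][SiH:9](C)C>>C[C:7](/[CH:1]=[CH:8]\[N:2](c1ccco1)[SiH:9](C)C)=[O:3]`.

Now I read the changes. N2-Si9 forms. O3-Si9 breaks. C8-C1 rises to a double bond. C7-O3 rises to a double bond. N2-C8 drops to a single bond. C1-C7 drops to a single bond.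

The step drawn here, read from left to right, is a 1,5-shift of a silyl group from oxygen to nitrogen.

What should that cost? The forecaster pictured silicon passing between the two heteroatoms with partial bonds to both. It reasoned that the furan ring would draw density from the nitrogen lone pair. That should make N2 a weaker nucleophile toward silicon and raise the barrier. For the energy of the product, the forecaster expected a gain from the nitrogen lone pair pushing into the new carbonyl. It also expected a gain from trading a carbon-carbon double bond for a carbon-oxygen one, a mistaken tally, since the net trade is carbon-nitrogen for carbon-oxygen. Against that, the forecaster argued that the oxygen-silicon bond lost would be stronger than the nitrogen-silicon bond made. It judged that this bond difference would outweigh the conjugation. The product should then lie above the reactant.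

Now I need an energy. Unless something else is named, an energy here is an electronic energy at ωB97M-V/def2-TZVP on geometries from B3LYP-D3(BJ)/def2-SVP in the gas phase, and a barrier is counted from the reactant at its lowest located minimum.

The calculation arrives at a barrier of 7.0 kcal/mol in electronic energy above the reactant at its lowest located minimum at ωB97M-V/def2-TZVP//B3LYP-D3(BJ)/def2-SVP in the gas phase.

The blind forecast of 24.0 kcal/mol for the barrier in electronic energy above the reactant at its lowest located minimum at ωB97M-V/def2-TZVP//B3LYP-D3(BJ)/def2-SVP in the gas phase lies 17.0 kcal/mol over the calculated value.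

Next I ask where the count starts. From the end of the path itself, I get a barrier of 7.0 kcal/mol in electronic energy above the minimum at the reactant end of the path at ωB97M-V/def2-TZVP//B3LYP-D3(BJ)/def2-SVP in the gas phase.

I keep the structures and change the level. With the saddle point and the minima on both sides kept as optimised at B3LYP-D3(BJ)/def2-SVP, the barrier in electronic energy above the reactant at its lowest located minimum in the gas phase comes to 8.0 kcal/mol at B3LYP-D3(BJ)/def2-SVP, 5.8 kcal/mol at PBE0-D3(BJ)/def2-SVP, 8.3 kcal/mol at ωB97X-D/6-311+G(d,p), 8.5 kcal/mol at ωB97X-D/def2-TZVP and 7.0 kcal/mol at ωB97M-V/def2-TZVP.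

I take the shifts one at a time. In electronic energy in the gas phase, the change from B3LYP-D3(BJ)/def2-SVP to PBE0-D3(BJ)/def2-SVP//B3LYP-D3(BJ)/def2-SVP lowers the barrier, counted from the reactant at its lowest located minimum, by 2.2 kcal/mol.

In electronic energy in the gas phase, the change from B3LYP-D3(BJ)/def2-SVP to ωB97X-D/6-311+G(d,p)//B3LYP-D3(BJ)/def2-SVP moves the barrier, counted from the reactant at its lowest located minimum, by 0.2 kcal/mol, which counts as about the same.

In electronic energy in the gas phase, the change from B3LYP-D3(BJ)/def2-SVP to ωB97X-D/def2-TZVP//B3LYP-D3(BJ)/def2-SVP moves the barrier, counted from the reactant at its lowest located minimum, by 0.4 kcal/mol, which counts as about the same.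

Last, I go to where the step leads.

The path ends with a 3.4 kcal/mol reaction energy in electronic energy between the minima at the two ends of the path at ωB97M-V/def2-TZVP//B3LYP-D3(BJ)/def2-SVP in the gas phase.

Its ends also show a 4.7 kcal/mol reaction energy in electronic energy between the minima at the two ends of the path at B3LYP-D3(BJ)/def2-SVP in the gas phase.

The free molecules show a 3.4 kcal/mol reaction energy in electronic energy between the separate, relaxed molecules of the two sides at ωB97M-V/def2-TZVP//B3LYP-D3(BJ)/def2-SVP in the gas phase.

The blind forecast of 4.0 kcal/mol for the reaction energy in electronic energy between the separate, relaxed molecules of the two sides at ωB97M-V/def2-TZVP//B3LYP-D3(BJ)/def2-SVP in the gas phase lies 0.6 kcal/mol over the calculated value and counts as a hit.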